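For the reaction `c1(nc(OC)nc(C(Cl)(Cl)Cl)n1)NC(=O)c1ccc(cc1)-[c:1]1[n:4][n:9][c:2]([n:8][n:7]1)C.C1C[CH:10]=[CH:11]1>>c1cc(ccc1C(Nc1nc(C(Cl)(Cl)Cl)nc(OC)n1)=O)[C@:1]12[N:4]=[N:9][C@:2]([C@H:10]3CC[C@@H:11]23)(C)[N:8]=[N:7]1`, how large is the barrier, and how long are C1-C11 and C2-C10 at the transition state?

The forecaster thought that the tetrazine ring of the substrate would be the electron-poor partner, reacting through its ring carbons C1 and C2. It reasoned that the double bond of the cyclobutene would be the electron-rich partner. The forecaster saw the drawings, the changing bonds, the method and the questions, but no number. The forecaster reasoned that the four ring nitrogens would activate the tetrazine. It reasoned that the aryl group would add to this through its electron-withdrawing amide and the very electron-poor triazine beyond it. The forecaster reasoned that the methyl group on C2 would donate slightly and offset this only a little. The forecaster mistakenly took the alkene hydrogens of the cyclobutene, which lie in the plane of the ring, to be pre-bent, and judged that this would make it a reactive partner. The forecaster inferred a value for the barrier from these points.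

The two ring carbons were expected to differ. The forecaster reasoned that bonding at C1 would pyramidalize that carbon and cost the conjugation between the aryl group and the tetrazine. It reasoned that bonding at C2 would leave C1 planar and conjugated, and that the aryl group could help stabilize the electron density taken up by the ring. The forecaster concluded that C2-C10 should be shorter than C1-C11.

This is a cycloaddition of an alkene to a tetrazine, as far as the bicycle that still holds nitrogen. As drawn, the tetrazine ring runs C1, N4, N9, C2, N8, N7. C1 carries the aryl group and C2 the methyl group. In the product, C1 is bonded to C11 and C2 to C10, and N4-N9 and N8-N7 are drawn as double bonds.

Behind the structures and energies stands OrbMol v2, a neural network potential. The potential aims to copy ωB97M-V with def2-TZVPD. A small network trained on like steps at the potential's target DFT level corrected geometries and energies alike. For the energies, gas-phase electronic energy is meant, counted from the partners' complex. The calculation returns a barrier that comes to 14.9 kcal/mol. The blind guess of 15.0 kcal/mol for the barrier proved 0.1 kcal/mol too high. The balance of the whole step is a -23.8 kcal/mol reaction energy between the two end minima. One arrangement and conformer of the partners was followed, and a lower one is not ruled out.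

Now to the bonds and charges: GFN2-xTB yielded the Wiberg bond orders and the charges. As to the two partners, the cyclobutene has given up electron density at the saddle point, and the substrate has taken up electron density at the saddle point. The old double bond of the cyclobutene appears as C11-C10 with a bond order of 1.52 in the transition structure. The ring bonds at C1 stand as C1-N4 with a bond order of 1.24 and C1-N7 with a bond order of 1.23. Those at C2 stand as N9-C2 with a bond order of 1.23 and C2-N8 with a bond order of 1.22. The two nitrogen pairs show N4-N9 with a bond order of 1.54 and N8-N7 with a bond order of 1.55. The new bonds appear as C1-C11 with a bond order of 0.27 and C2-C10 with a bond order of 0.31.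

Next come the lengths. The finished bonds have C1-C11 of length 1.55 Å at the path's end and C2-C10 at 1.54 Å at the path's end. The optimised structure places C1-C11 at 2.18 Å in the transition state. The forecast of 2.25 Å for C1-C11 proved 0.07 Å too long. The other new bond comes in with a C2-C10 separation of 2.11 Å at the transition state. The guess of 2.18 Å for C2-C10 ended up 0.07 Å too long.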